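Notes to self on `O/[N:6]=[CH:5]/[C:1](=[O:8])[OH:9]>>O[N:6]([OH:9])[CH:5]=[C:1]=[O:8]`. Reading off the drawing: C1 is the carbon of a carboxylic acid group, bonded to the carbonyl oxygen O8 and to the hydroxyl oxygen O9. Next to it comes C5, which bears one hydrogen and is double-bonded to N6. N6 carries a hydroxyl group of its own, the oxime end of the molecule. The reactant is `O=C(O)/C=N/O`, the product `O=C=CN(O)O`.

What has to happen? The hydroxyl group on O9 leaves C1 and ends up on N6. C1-O9 breaks, and O9-N6 forms. The bond C5-N6 drops to a single bond, and C1-C5 rises to a double bond. In the product N6 holds two hydroxyl groups, and C1 is left with two double bonds, one to C5 and one to O8. At the saddle point, the reacting atoms C1, C5, N6 and O9 make a four-membered ring. O8 is outside that ring, and the bond C1-O8 is the changing bond that lies outside it.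

All stationary points were optimised at B3LYP-D3(BJ)/def2-SVP; every other level enters as a single point on those structures. Convention before any energy: the level is B3LYP-D3(BJ)/def2-SVP in the gas phase and the energies are given in electronic energy, unless something else is named; a barrier is counted from the minimum at the reactant end of the path.

Open questions for this one saddle point. How high is the barrier? What does the dispersion term do to it? What does the change of level do to it?

Shifts come ahead of the absolute values. On the dispersion term, at B3LYP-D3(BJ)/def2-SVP, in electronic energy, the D3(BJ) dispersion term moves the barrier, counted from the minimum at the reactant end of the path, by 0.4 kcal/mol, which counts as about the same. For the other level, going from B3LYP-D3(BJ)/def2-SVP to ωB97M-V/def2-TZVP//B3LYP-D3(BJ)/def2-SVP, in electronic energy in the gas phase, raises the barrier, counted from the minimum at the reactant end of the path, by 3.1 kcal/mol.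

Now the barriers themselves: with the saddle point and the minima on both sides kept as optimised at B3LYP-D3(BJ)/def2-SVP, the barrier in electronic energy above the minimum at the reactant end of the path in the gas phase comes to 85.3 kcal/mol at B3LYP-D3(BJ)/def2-SVP, 85.6 kcal/mol at B3LYP/def2-SVP and 88.4 kcal/mol at ωB97M-V/def2-TZVP.

Reaction energies get their own paragraph, same order of levels. At the geometry's own level the calculation gives a 68.4 kcal/mol reaction energy in electronic energy between the minima at the two ends of the path at B3LYP-D3(BJ)/def2-SVP in the gas phase. Leaving the dispersion term out, I have a 68.6 kcal/mol reaction energy in electronic energy between the minima at the two ends of the path at B3LYP/def2-SVP//B3LYP-D3(BJ)/def2-SVP in the gas phase. The third entry is a 65.7 kcal/mol reaction energy in electronic energy between the minima at the two ends of the path at ωB97M-V/def2-TZVP//B3LYP-D3(BJ)/def2-SVP in the gas phase.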